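The bonds to be made in `CC[N:1]=[N+:7]=[N-:3].CS(=O)(=O)/[CH:2]=[CH:9]/C>>CC[N:1]1[N:7]=[N:3][C@H:2](S(C)(=O)=O)[C@H:9]1C` are two: N1-C9 forms and N3-C2 forms, and no bond is drawn as breaking outright. C9-C2 drops to a single bond, and N1-N7 drops to a single bond. The azide is ethyl azide, a chain of three nitrogens: N1 carries the ethyl group, N7 in the middle carries a formal positive charge, and N3 at the end carries a formal negative charge and no substituent. The alkene is an open chain whose double bond joins C2 and C9, and each of these carbons carries one hydrogen. C2 bears a methylsulfonyl group through its sulfur, C9 bears a methyl group, and the two groups are drawn on opposite sides of the double bond. The product holds a new ring of five atoms, three nitrogens and two carbons, and carries no formal charges. C2 and C9 are now saturated stereocentres, each bonded to a ring nitrogen.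

48 reactions that we have computed ourselves make up a card (the numbers of one class's reactions, counted together) of this reaction's class: each is, as drawn, a 1,3-dipolar cycloaddition of an azide to an alkene; without exception they pair an azide with an (E)-1,2-disubstituted alkene. A barrier counts from the separated molecules; all energies are electronic, at ωB97M-V/def2-TZVP//B3LYP-D3(BJ)/def2-SVP in the gas phase. On the card the middle eight tenths of the barriers run from 12.6 kcal/mol to 20.8 kcal/mol, around a median of 16.8 kcal/mol. With each member left out in turn, the median of the others misses its barrier by 2.6 kcal/mol on the mean and comes within two kcal/mol for 46% of them. The estimate for this reaction is 16.8 kcal/mol: the median of the members beside it. This reaction's calculated barrier is 15.3 kcal/mol. This barrier lies inside the span in which eight of ten of the card's barriers lie. The estimate is 1.5 kcal/mol too high; this miss is smaller than the card's mean error, 2.6 kcal/mol. At the saddle point, N1-C9 measures 2.03 Å to 2.16 Å in eight of ten of the card's reactions, 2.09 Å by the card's estimate and 2.08 Å in the calculation; N3-C2 measures 2.05 Å to 2.26 Å in eight of ten of the card's reactions, 2.14 Å by the card's estimate and 2.23 Å in the calculation. Of the two forming bonds, estimate and calculation have the same one as the longer: N3-C2.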